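`C=C/[CH:1]=[N+:9](/C)[O-:3].N#CC[C:8]#[CH:4]>>C=C[C@H:1]1[N:9](C)[O:3][CH:4]=[C:8]1CC#N`

`C=C/[CH:1]=[N+:9](/C)[O-:3].FC(F)[C:8]#[CH:4]>>C=C[C@H:1]1[N:9](C)[O:3][CH:4]=[C:8]1C(F)F`

Read from left to right, both reactions drawn here are of one class: each is a 1,3-dipolar cycloaddition of a nitrone to an alkyne.

Same in both reactions: the nitrone. Its C1 carries a hydrogen and a vinyl group and is double-bonded to N9, which bears a methyl group and the positive charge; O3 is bonded to N9 and bears the negative charge. The partner is a terminal alkyne in each case, with C4 as the end carbon, still holding its hydrogen, and C8 as the internal carbon. The bond changes are also shared by the cyanomethyl member and the difluoromethyl member: C1-C8 forms and O3-C4 forms, so two new bonds join the molecules, and nothing breaks as drawn. C1-N9 drops to a single bond, and the triple bond C8-C4 becomes a double bond. The one changed group is the substituent on C8. In the cyanomethyl member it is a methylene carbon carrying a cyano group; in the difluoromethyl member it is a carbon carrying one hydrogen and two fluorines. Either way, it stands directly on a reacting atom, one that gains a bond. Each product is a neutral five-membered ring, running C1, N9, O3, C4, C8, with the vinyl group on C1, the methyl group on N9 and the varied group on C8.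

The barriers are told at B3LYP-D3(BJ)/def2-SVP, in the gas phase, all of them; at 1.0 kcal/mol or less a gap counts as too close to call; the two barriers have one kind of zero: the separated molecules; no structure is optimised anew for the other kind of energy: geometries and harmonic frequencies are those of B3LYP-D3(BJ)/def2-SVP; for the free energies every molecule counts as an ideal gas at 1 atm and 298.15 K; from two separated molecules a barrier in free energy also counts the free motion that is lost when the two move as one at the saddle point, which the electronic energy leaves out.

In electronic energy the barrier is 7.7 kcal/mol for the cyanomethyl member and 5.7 kcal/mol for the difluoromethyl member, a gap of 2.0 kcal/mol with the difluoromethyl member as the lower.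

The cyanomethyl member's barrier stands at 21.5 kcal/mol and the difluoromethyl member's at 19.2 kcal/mol in free energy: the two lie 2.3 kcal/mol apart, and the difluoromethyl member has the lower barrier.

From electronic energy to free energy the cyanomethyl member's barrier moves by +13.8 kcal/mol and the difluoromethyl member's by +13.5 kcal/mol; taken as the difluoromethyl member's barrier less the cyanomethyl member's, the gap is -2.0 kcal/mol in electronic energy and -2.3 kcal/mol in free energy, a move of 0.3 kcal/mol.

Across 264 counted pairs of 272 reactions in this class, the same change of the kind of energy moves a barrier by 13.4 kcal/mol in the median and a pair's gap by 0.5 kcal/mol, sizes without sign; eight of ten gaps move by 0.9 kcal/mol or less; of the 181 pairs whose gap is called in electronic energy, the order is kept in free energy by 162, turned round by none and too close to call for 19; this pair is one of those counted.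

For a further pair of this class, the gap in electronic energy stands for the gap in free energy, give or take 0.9 kcal/mol in eight cases of ten; a barrier by itself moves by 13.4 kcal/mol in the median, at least twice as far as a gap (0.5 kcal/mol); these numbers are on the change of the kind of energy alone, not on how true the harmonic treatment is.

This pair's own move of the gap, 0.3 kcal/mol, lies within the 0.9 kcal/mol of eight in ten; and the order stands: the lower barrier is the difluoromethyl member's in electronic energy and in free energy.

How often such an estimate holds was counted on some computed cases of the class; for further cases it may hold less often.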